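In `[CH2:8]=[N+:7]=[N-:4].CO[C:2]#[C:9]C>>CO[C:2]1=[C:9](C)[N:4]=[N:7][CH2:8]1` two bonds have to be made, C8-C2 and N4-C9. The first joins the methylene carbon of the diazo unit to the alkyne carbon that carries the methoxy group, and the second joins the end nitrogen to the alkyne carbon that carries the methyl group. No bond is drawn as breaking outright: C8-N7 drops to a single bond and C2-C9 drops to a double bond. The product as drawn holds a ring of five atoms, namely C2, C9, N4, N7 and C8.

The step drawn here, read from left to right, is a 1,3-dipolar cycloaddition of a diazo compound to an alkyne.

Where do the structures of the path come from? The saddle point and the minima on both sides were optimised at B3LYP-D3(BJ)/def2-SVP, and the calculation finds a saddle point in which the reacting atoms form a ring of five atoms. Every other level named below is a single point on those geometries.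

What does the step cost at the level that produced the structures? For the energies, the level is B3LYP-D3(BJ)/def2-SVP in the gas phase, the energies are given in electronic energy and a barrier is counted from the separated molecules, unless something else is named. On that footing the step has a barrier of 13.6 kcal/mol above the separated molecules, in electronic energy at B3LYP-D3(BJ)/def2-SVP in the gas phase.

What do the single points give for the same saddle point? The first of them assigns the step a barrier of 16.6 kcal/mol above the separated molecules, in electronic energy at ωB97X-D/def2-SVP//B3LYP-D3(BJ)/def2-SVP in the gas phase. The second keeps that functional with another basis set and yields a barrier of 18.7 kcal/mol above the separated molecules, in electronic energy at ωB97X-D/def2-TZVP//B3LYP-D3(BJ)/def2-SVP in the gas phase. The third keeps that basis set with another functional and yields a barrier of 17.8 kcal/mol above the separated molecules, in electronic energy at M06-2X/def2-TZVP//B3LYP-D3(BJ)/def2-SVP in the gas phase.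

And what separates the two ends of the path, with the saddle point left aside? The level of the geometries assigns the step a reaction energy that comes to -61.2 kcal/mol between the separate, relaxed molecules of the two sides, in electronic energy at B3LYP-D3(BJ)/def2-SVP in the gas phase. The first single point assigns it a reaction energy that comes to -66.7 kcal/mol between the separate, relaxed molecules of the two sides, in electronic energy at ωB97X-D/def2-SVP//B3LYP-D3(BJ)/def2-SVP in the gas phase. The second yields a reaction energy that comes to -62.5 kcal/mol between the separate, relaxed molecules of the two sides, in electronic energy at ωB97X-D/def2-TZVP//B3LYP-D3(BJ)/def2-SVP in the gas phase, and the third yields a reaction energy that comes to -58.4 kcal/mol between the separate, relaxed molecules of the two sides, in electronic energy at M06-2X/def2-TZVP//B3LYP-D3(BJ)/def2-SVP in the gas phase.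

How far does each single-point barrier stand from the barrier at the level of the geometries? Taking the first single point, with B3LYP-D3(BJ)/def2-SVP as the reference, ωB97X-D/def2-SVP//B3LYP-D3(BJ)/def2-SVP gives a barrier, counted from the separated molecules, that is 3.0 kcal/mol higher, in electronic energy in the gas phase. Taking the second, with B3LYP-D3(BJ)/def2-SVP as the reference, ωB97X-D/def2-TZVP//B3LYP-D3(BJ)/def2-SVP gives a barrier, counted from the separated molecules, that is 5.1 kcal/mol higher, in electronic energy in the gas phase. Taking the third, with B3LYP-D3(BJ)/def2-SVP as the reference, M06-2X/def2-TZVP//B3LYP-D3(BJ)/def2-SVP gives a barrier, counted from the separated molecules, that is 4.2 kcal/mol higher, in electronic energy in the gas phase.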